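Look at what sits on the reacting atoms in `C[CH:9]([N:6]=[CH2:1])[C:3](=O)O>>C[CH:9]=[N+:6]=[CH-:1].O=[CH:3]O`: you find a carboxylic acid group with C3 as its carbon, a methyl group on C9, and a methylene end at C1. The bonds that change in this step: a carbon-hydrogen bond forms, a carbon-carbon bond breaks, a carbon-hydrogen bond breaks and a carbon-nitrogen single bond becomes a double bond; the members of its class, steps that start from one molecule, drawn from two public data sets and recomputed here, share this pattern. Of a structure only the changing bonds, and which of them have an atom in common, decide on membership; 9 non-hydrogen atoms is the largest member's size. What is the reactant, then? It is a single molecule, an imine whose nitrogen N6 joins the methylene end C1 to C9. You can count three non-hydrogen neighbours on C9: its methyl group, N6 and C3. C3 bears a doubly bonded oxygen and a hydroxyl group. C1 carries two hydrogens, and H1 is one of them. Where does H1 end up? C1-H1 breaks, C3-H1 forms, and you find the former H1 on C3 in the product. C9-C3 breaks in the same step, and C3 leaves with its two oxygens as formic acid, `O=CO`. C9-N6 rises to a double bond. The other product, `[CH-:1]=[N+:6]=[CH:9]C`, is a chain of C9, N6 and C1 with a double bond on each side of N6: N6 now bears a formal positive charge, and C1 bears a formal negative charge and one hydrogen. One level throughout, B3LYP-D3(BJ)/def2-SVP, gas phase, geometries and harmonic frequencies included; in this class one molecule passes through the saddle point; each barrier is taken from the minimum at the reactant end of the path. Vibrations keep half a quantum each even at absolute zero: the zero-point energy; its change on the way to the saddle point goes into the barrier. This step's barrier is 65.4 kcal/mol in electronic energy and 60.9 kcal/mol with zero-point energy: a correction of -4.5 kcal/mol. 38 steps of the class are counted: their median correction is -5.7 kcal/mol, and four of five run from -6.3 kcal/mol to -3.9 kcal/mol; this step's correction lies inside that range. On a further step of the class take 5.7 kcal/mol off the electronic barrier and keep a margin of 1.8 kcal/mol: that held in at least four of five counted steps. For this step the median correction gives 59.7 kcal/mol, the computed barrier 60.9 kcal/mol: a gap of 1.2 kcal/mol, inside the margin.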